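`C[C:7](C)([N:6]=[C:5]=O)[NH2:9]`

Start with the ring, because every bond that changes in this step lies in it. The reacting atoms are C7, N6, C5 and N9, and at the transition state they form a ring of four atoms. Here is the reactant with its labels: `C[C:7](C)([N:6]=[C:5]=O)[NH2:9]`. Look at C7. It carries two methyl groups, the amino nitrogen N9 and the isocyanate nitrogen N6. From N6 you go on to C5, the isocyanate carbon, and C5 ends in an oxygen. The product is `C[C:7](C)=[N:6][C:5](=O)[NH2:9]`. What is different there? N9 with its two hydrogens now sits on C5.

So read off the changes with me. N9-C5 forms. C7-N9 breaks. N6-C5 drops to a single bond, and C7-N6 rises to a double bond. Nothing comes in from outside and nothing leaves; the amino group moves from one carbon to the other across the nitrogen between them.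

That leaves you with three questions. Where on the path does the transition state lie? How long are the two bonds to N9 at the points we stop at? And how high is the barrier?

Two conventions are needed for the walk. For the bonds, by bond order is meant the Wiberg bond order in the IAO basis. For the energies, the level is B3LYP-D3(BJ)/def2-SVP in the gas phase and the energies are given in electronic energy, unless something else is named; a barrier is counted from the minimum at the reactant end of the path.

Now go to the reactant end of the stretch and keep your eye on N9, which is attached to C7 and has C5 across the ring. What does the molecule look like there? In the calculation, 1% into the stretch of the path in which the bonds change, the electronic energy at B3LYP-D3(BJ)/def2-SVP in the gas phase stands at 11.3 kcal/mol above the minimum at the reactant end of the path; N9-C5 is 2.17 Å long (bond order 0.11), C7-N9 is 1.48 Å long (0.98).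

Does the path pause anywhere on its way, at an intermediate? The computed profile says that the path has a single stage.

Next, look for the point at which each of the two bonds to N9 is midway in its change. For the new bond, N9-C5 is half changed at 26% of the stretch of the path in which the bonds change. For the old one, C7-N9 is half changed at 40% of that stretch.

And the saddle point itself? On the same scale, the transition state comes at 43% of that stretch. You can also ask how much of the bond change lies on the reactant side of it: judged by how far the bond changes have come, the transition state is late.

Move on to the middle of the stretch and look again at N9 and its two carbon neighbours. Here 50% into the stretch of the path in which the bonds change, the electronic energy at B3LYP-D3(BJ)/def2-SVP in the gas phase stands at 39.0 kcal/mol above the minimum at the reactant end of the path; N9-C5 is 1.52 Å long (bond order 0.87), C7-N9 is 2.14 Å long (0.27).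

One question is still open, the height of the climb. At the level of the geometry the step has a 40.4 kcal/mol barrier in electronic energy above the minimum at the reactant end of the path at B3LYP-D3(BJ)/def2-SVP in the gas phase. Single-point energies on the same structures yield a 41.0 kcal/mol barrier in electronic energy above the minimum at the reactant end of the path at ωB97M-V/def2-TZVP//B3LYP-D3(BJ)/def2-SVP in the gas phase.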